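The forecaster could see the drawn structures, the bonds that change, the method and the medium. It could see no energy, no optimised length and no bond order. What the drawing shows is the reactant `[H]/N=[CH:9]/[CH2:8][OH:3]`, an imine carbon C9 that carries a hydroxymethyl group. The products are `[O:3]=[CH2:8]` and `N=[CH2:9]`.

What has to happen can be read off the labels. O3-H3 breaks, C9-H3 forms, and C8-C9 breaks. C8-O3 rises to a double bond, which leaves formaldehyde. The carbon-nitrogen double bond is drawn the same on both sides of the arrow. The reacting atoms O3, H3, C9 and C8 form a ring of four atoms at the transition state.

How high would the barrier be? The forecaster reasoned that a hydrogen passing across so small a ring would have to move between two atoms that sit close to each other at an awkward angle. It thought that no lone pair and no substituent could offer relief. In the forecaster's view the hydroxyl group should be a poor donor of hydrogen toward a carbon already doubly bonded to nitrogen, and the nitrogen lone pair would be out of reach in such a ring. The forecaster judged that the new carbonyl bond would do nothing much for the saddle point. A high barrier was therefore expected.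

Where would the hydrogen stand? The forecaster expected it roughly midway in its migration, and it reasoned that the hydrogen should stay somewhat nearer to the oxygen it leaves than to the carbon it joins. The forecaster argued that this would be so because the bond to oxygen should be the shorter and stiffer of the two.

What would the transition state look like as a whole? The forecaster pictured bonds that would be partly made and partly undone in equal measure, and it concluded that the saddle point should lie in the middle of the path.

Now the calculation, beginning with the geometry of the migrating hydrogen. In the reactant the hydroxyl bond starts from an O3-H3 distance of 0.97 Å at the reactant end of the path. The optimised saddle point has an O3-H3 distance of 1.34 Å at the transition state. On this bond, the forecast of 1.30 Å for O3-H3 is 0.04 Å shorter than the calculated value and counts as a hit.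

The other side of the hydrogen is the contact with C9. There the same structure shows a C9-H3 distance of 1.45 Å, on the way to a C9-H3 distance of 1.10 Å at the product end of the path. The blind forecast of 1.40 Å for C9-H3 at the transition state is 0.05 Å shorter than the calculated value and counts as a hit.

The third bond of the ring is the carbon-carbon bond. It begins with a C8-C9 distance of 1.51 Å at the reactant end of the path and reaches a C8-C9 distance of 1.96 Å at the transition state.

The next question is the height of the saddle point. For what follows, energies are given in electronic energy at M06-2X/def2-TZVP//B3LYP-D3(BJ)/def2-SVP in the gas phase, unless something else is named, and a barrier is counted from the minimum at the reactant end of the path. The climb from `[H]/N=C/CO` comes out as a barrier of 98.6 kcal/mol in electronic energy above the minimum at the reactant end of the path at M06-2X/def2-TZVP//B3LYP-D3(BJ)/def2-SVP in the gas phase. Regarding that height, the blind forecast of 62.0 kcal/mol for the barrier in electronic energy above the minimum at the reactant end of the path at M06-2X/def2-TZVP//B3LYP-D3(BJ)/def2-SVP in the gas phase lies 36.6 kcal/mol under the calculated value.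

How far have the bonds come at the top? Here by bond order is meant the Wiberg bond order in the IAO basis, by charge the IAO charge, at B3LYP-D3(BJ)/def2-SVP. Taken one by one, O3-H3 has made 75% of its change in bond order at the transition state, and C8-C9 has made 59% of its change in bond order. For the bond that is being made, C9-H3 has made 27% of its change in bond order. In bond order, then, breaking runs ahead of making, whereas the forecaster had pictured the two in equal measure. Over the ring, on average the three forming and breaking bonds stand at 54% of their change in bond order. As to the place of the saddle point on the path, the blind forecast that the transition state would be central holds: this is a central transition state.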